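Seen cold, with nothing but the drawing on the page: `C[O:5][C:2](C)(C)[C:1]1(C)O[CH2:3]1>>C[O:5][C:1]1(C)O[CH2:3][C:2]1(C)C`. The forecaster thought of a two-way swap across the C1-C2 bond. A bench chemist reads a drawing like this for what moves where. On the left stands a three-membered ring of C1, C3 and an oxygen, with a methyl group on C1. C2 carries two methyl groups and the methoxy oxygen O5. On the right stands a four-membered ring of C1, C2, C3 and that same ring oxygen, and O5 is bonded to C1. C2-C3 and C1-O5 form; C1-C3 and C2-O5 break. The two atoms that move from one carbon to the other are C3 and O5.

The forecaster pictured the ring oxygen as a spectator, bound to C1 and C3 throughout. It reasoned that the motion would resemble a cationic shift. As O5 loosened from C2, the two methyl groups there should support positive charge on that carbon and invite C3 across. The forecaster expected that charge to move on to C1, where the lone pair of the ring oxygen should steady it. O5 would stay bridged between the two carbons and then complete its move to C1. Help of that polar kind should make the climb easier than in a swap between plain hydrocarbons. Against that, the forecaster argued that a four-center transition state with two bonds breaking and two forming would cost deformation energy. The change from a three-membered ring to a four-membered one should add to the bill. The forecaster judged the barrier by weighing these two pulls.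

On the shape of the saddle point, the forecaster reasoned that what opening the small ring would give back would be roughly paid again in the new ring. The transition state should then sit near the middle of the path. The forecaster pictured a bridged geometry with the breaking C1-C3 bond stretched. The forming C1-O5 bond should be longer still, since the oxygen bridge should be more loosely bound in a three-center arrangement.

Now for the calculation, beginning with the height of the climb. One convention covers what comes: energies are given in electronic energy at ωB97M-V/def2-TZVP//B3LYP-D3(BJ)/def2-SVP in the gas phase, unless something else is named, and a barrier is counted from the minimum at the reactant end of the path. The barrier in electronic energy above the minimum at the reactant end of the path in the gas phase, always with the saddle point and the minima on both sides as optimised at B3LYP-D3(BJ)/def2-SVP, comes to 86.8 kcal/mol at B3LYP-D3(BJ)/def2-SVP, 96.4 kcal/mol at M06-2X/def2-TZVP and 93.4 kcal/mol at ωB97M-V/def2-TZVP. The blind forecast of 38.0 kcal/mol for the barrier in electronic energy above the minimum at the reactant end of the path at ωB97M-V/def2-TZVP//B3LYP-D3(BJ)/def2-SVP in the gas phase came out 55.4 kcal/mol too low.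

Next is the saddle point itself, the one structure a chemist wants to draw. It has a single imaginary frequency of 830i cm-1. C1-O5 makes up 43% of the stretching of the four forming and breaking bonds in the imaginary mode, and C1-C3 makes up 35% of the stretching of the four forming and breaking bonds in the imaginary mode. C2-O5 makes up 12% of the stretching of the four forming and breaking bonds in the imaginary mode, and C2-C3 makes up 10% of the stretching of the four forming and breaking bonds in the imaginary mode.

Start the geometry with the bond the three-membered ring opens at: the optimised structures have C1-C3 measuring 1.47 Å at the reactant end of the path, then C1-C3 measuring 1.83 Å at the transition state. The forecast of 2.05 Å for C1-C3 came out 0.22 Å too long. The new bond of the methoxy oxygen settles at C1-O5 measuring 1.40 Å at the product end of the path, and on the way there comes C1-O5 measuring 2.00 Å at the transition state. The forecast of 2.10 Å for C1-O5 came out 0.10 Å too long, which counts as a hit. The bond that the methoxy oxygen leaves goes from C2-O5 measuring 1.43 Å at the reactant end of the path to C2-O5 measuring 2.22 Å at the transition state. The bond that closes the four-membered ring comes to C2-C3 measuring 1.54 Å at the product end of the path, against C2-C3 measuring 2.32 Å at the transition state.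

Bond orders and charges come in now, and by bond order is meant the Wiberg bond order in the IAO basis, by charge the IAO charge, at B3LYP-D3(BJ)/def2-SVP. The methoxy oxygen carries a charge of -0.40 e on O5 at the reactant end of the path, then a charge of -0.60 e on O5 at the transition state. The travelling methylene carbon carries a charge of -0.07 e on C3 at the reactant end of the path, then a charge of -0.19 e on C3 at the transition state.

What the drawing cannot tell is how far each of the four bonds has come at the saddle point. The bond order of C2-C3 at the transition state, 0.29, and that of C1-O5, 0.27, are about the same. The bond order of C2-O5 at the transition state, 0.22, is smaller than that of C1-C3, 0.38. C1-C3 stands at 62% of its change in bond order at the transition state, and C2-O5 stands at 80% of its change in bond order. C2-C3 stands at 29% of its change in bond order, and C1-O5 stands at 26% of its change in bond order. The four forming and breaking bonds have made 49% of their change in bond order on average. The blind forecast that the transition state would be central holds: the transition state is central.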